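We put the step on the board: `COc1cc(OC)c2c(C)c([CH:4]=[O:6])oc2c1C#N.[IrH+:5]<-1<-2<-3<-4<-5([O:2]CC[NH:7]5C)<-[c]5([c-]1(C)[c]4(C)[c]3(C)[c]25C)C>>COc1cc(OC)c2c(C)c([CH2:4][OH:6])oc2c1C#N.[Ir+:5]<-1<-2<-3<-45(<-[c]6([c]4([c-]1([c]2([c]63C)C)C)C)C)[N:7](CC[O:2]5)C`. We begin at the methoxy end of the organic molecule. Methoxy groups sit on a benzene ring, and that ring also carries a nitrile group and shares an edge with a furan ring. The furan ring bears a methyl group and, on the carbon beside its ring oxygen, an aldehyde group, where C4 is bonded to O6. From there we cross to the other molecule and arrive at the metal, Ir5, which carries H5 as a hydride. The ligands on Ir5 at the start include pentamethylcyclopentadienyl and an amino alkoxide. O2 and N7 both sit on Ir5, an ethylene chain links them, and N7 also carries a methyl group and H7. The neural network potential OrbMol v2 yielded both energies and geometries. As drawn, C4-H5 and O6-H7 form while Ir5-H5 and N7-H7 break. What happens here is the reduction of a carbonyl group by an iridium hydride and the amine bound beside it.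

The drawing leaves several things open, and we write them up as questions. Do the drawn molecules stay apart or together? What charge does the whole carry? Where does H5 sit at the transition state, on the metal, on carbon or between them? How far has H7 gone from N7 by then? What becomes of C4-O6 and of the bonds from Ir5 to N7 and O2? How much energy does the step cost?

The two molecules lie together as one complex at the start and at the end. The whole is neutral, as the charges drawn on the metal and on its ring cancel. Now the shape, with the hydrogens first. Ir5-H5 is 1.61 Å at the start and 1.96 Å at the transition state. The hydride still bridges metal and carbon at the saddle point, nearer to carbon, while the proton is on the move. C4-H5 is 1.22 Å in the transition state and 1.10 Å at the end. N7-H7 passes from 1.02 Å at the start to 1.11 Å at the saddle. The angle N7-H7-O6 is 168° at the saddle. No length is given for O6-H7 in the transition state, where the method is less certain. O6-H7 is 0.98 Å at the end. Then we turn to the heavy atoms. At the start O6-C4 is 1.21 Å, at the transition state 1.32 Å, at the end 1.41 Å. At the start Ir5-N7 is 2.16 Å, at the saddle point 2.11 Å, at the end 1.96 Å. At the saddle point Ir5-O2 stands at 2.00 Å; it is 2.05 Å at the start and 1.96 Å at the end.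

That leaves the energies, and we take them in order along the step. OrbMol v2 imitates ωB97M-V/def2-TZVPD; a small network taught at this level on similar steps corrected its electronic energies. The electronic energies contain no zero-point energy, while a hydrogen moves in this step. Barriers count from the first minimum, as gas-phase electronic energy. The step asks for a climb of 15.0 kcal/mol to the saddle point. The barrier is counted from a single conformer and arrangement of the partners, and a lower one may exist. The second minimum sits 1.4 kcal/mol below the first, and we read off a return barrier of 16.4 kcal/mol.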